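`COc1cccc(-c2cc[c:9](-[c:3]3[n:5][o:4][c:6](=O)[o:1]3)o2)c1`

Notes to self on this step, read off the drawing. C9 is a furan ring carbon next to the ring oxygen, and the other carbon next to that oxygen carries a methoxyphenyl group. C9 also carries C3, which belongs to a five-membered ring. In that ring C3 is bound to N5 and O1, N5 to O4, O4 to C6, and C6 to O1, and C6 carries the carbonyl oxygen. The reaction as drawn: `COc1cccc(-c2cc[c:9](-[c:3]3[n:5][o:4][c:6](=O)[o:1]3)o2)c1>>COc1cccc(-c2cc[c:9]([N:5]=[C:3]=[O:1])o2)c1.O=[C:6]=[O:4]`. As drawn, from left to right, this step is a loss of carbon dioxide from a dioxazolone to an isocyanate (the Lossen type). On the right, C9 carries N5, N5 is joined to C3, and C3 is joined to O1 in the isocyanate, while C6 and O4 stand in carbon dioxide. So C9-N5 forms; C9-C3 breaks, N5-O4 breaks and C6-O1 breaks.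

The forecaster reasoned that the nitrogen-oxygen bond would be the weak link of the ring. From the structures N5-O4 should stretch first, with C9-C3 still largely intact at the transition state. The forecaster expected two stages: ring opening up to the saddle point, then the furyl group sliding from C3 to N5 beyond it. The transition state should sit near the middle, with partial nitrogen-oxygen cleavage and a forming carbon-nitrogen interaction. The forecaster judged the barrier from a balance: a nitrogen-oxygen bond to break, offset by carbon dioxide formation and participation of the furyl ring.

Now the calculation. The level is B3LYP-D3(BJ)/def2-SVP in the gas phase, the energies are given in electronic energy and a barrier is counted from the minimum at the reactant end of the path, unless something else is named. By bond order is meant the Wiberg bond order in the IAO basis, by charge the IAO charge.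

Start with the ring atoms, and watch N5-O4 and C6-O1: once 24% of the stretch of the path in which the bonds change lies behind, the electronic energy at B3LYP-D3(BJ)/def2-SVP in the gas phase has come to 37.4 kcal/mol above the minimum at the reactant end of the path; C9-N5 measures 2.14 Å (bond order 0.15), C9-C3 measures 1.48 Å (0.93), N5-O4 measures 1.86 Å (0.49), C6-O1 measures 1.85 Å (0.41).

Where does the transition state lie? The transition state lies at 31% of the stretch of the path in which the bonds change. The blind forecast that the transition state would be central holds: the four forming and breaking bonds have made 43% of their change in bond order at the transition state, on average: by that measure (under 40% early, over 60% late) it is central; where it lies on the way, in per cent of the stretch, is another measure. For the ring, C6-O1 and N5-O4 are about equally far along at the transition state, and at the transition state, C9-C3 is less advanced than N5-O4.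

How high is that saddle point? The calculation gives a barrier that comes to 42.9 kcal/mol above the minimum at the reactant end of the path, in electronic energy at ωB97M-V/def2-TZVP//B3LYP-D3(BJ)/def2-SVP in the gas phase. Beside it stands a barrier that comes to 38.8 kcal/mol above the minimum at the reactant end of the path, in electronic energy at B3LYP-D3(BJ)/def2-SVP in the gas phase. The blind forecast of 30.0 kcal/mol for the barrier in electronic energy above the minimum at the reactant end of the path at B3LYP-D3(BJ)/def2-SVP in the gas phase turned out 8.8 kcal/mol too low.

Do the bonds change together or one after the other? The blind forecast that the path would run in two stages does not hold: along the path the bonds change in one stage. Along the path C6-O1 and N5-O4 change together. C6-O1 reaches half of its change at 21% of the stretch of the path in which the bonds change, and N5-O4 reaches half of its change at 24% of that stretch. At C9, C9-N5 reaches half of its change at 52% of that stretch, and C9-C3 reaches half of its change at 67% of that stretch. As for N5-O4 and C9-C3, the blind forecast that N5-O4 would change before C9-C3 along the path holds: along the path N5-O4 changes before C9-C3.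

Now C9 again, with C9-N5 and C9-C3 as the bonds to read: once 75% of the stretch of the path in which the bonds change lies behind, the electronic energy at B3LYP-D3(BJ)/def2-SVP in the gas phase has come to 0.9 kcal/mol above the minimum at the reactant end of the path; C9-N5 measures 1.47 Å (bond order 0.87), C9-C3 measures 1.70 Å (0.38), N5-O4 measures 2.60 Å (0.00), C6-O1 measures 2.43 Å (0.02).

From the point at 75% of that stretch the energy has 48.1 kcal/mol yet to fall to the minimum at the product end of the path. The step as a whole has a -47.2 kcal/mol reaction energy between the minima at the two ends of the path, in electronic energy at B3LYP-D3(BJ)/def2-SVP in the gas phase.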